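The reaction is `CCOC(=O)[C:9]1=[CH:1][CH2:4][C:3](=O)[O:8][C@H:6]1C>>CCOC(=O)/[C:9]([CH:1]=[CH2:4])=[CH:6]/C.O=[C:3]=[O:8]`. Two bonds have to break: C4-C3 and C6-O8. C4-C1 rises to a double bond, C9-C6 rises to a double bond, and O8-C3 rises to a double bond. C1-C9 drops to a single bond. The ester group stays on C9, and the methyl group stays on C6. The step drawn here, read from left to right, is a retro-hetero-Diels-Alder loss of carbon dioxide from a 3,6-dihydro-2-pyranone to a diene.

How high is the saddle point between these two ends? A height needs a convention. Here, unless something else is named, an energy here is an electronic energy at ωB97M-V/def2-TZVP on geometries from B3LYP-D3(BJ)/def2-SVP in the gas phase, and a barrier is counted from the reactant at its lowest located minimum. On that count, the step carries a 48.6 kcal/mol barrier in electronic energy above the reactant at its lowest located minimum at ωB97M-V/def2-TZVP//B3LYP-D3(BJ)/def2-SVP in the gas phase.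

Does that number stay put when the kind of energy changes? Zero-point energy is the vibrational energy that a molecule retains in its lowest vibrational state. With this term included, the step carries a 45.9 kcal/mol barrier in electronic energy with zero-point energy above the reactant at its lowest located minimum at ωB97M-V/def2-TZVP//B3LYP-D3(BJ)/def2-SVP in the gas phase. Enthalpy comes next, as a 46.1 kcal/mol barrier in enthalpy above the reactant at its lowest located minimum at ωB97M-V/def2-TZVP//B3LYP-D3(BJ)/def2-SVP in the gas phase. The calculation then places a 45.9 kcal/mol barrier in free energy (harmonic, 1 atm) above the reactant at its lowest located minimum at ωB97M-V/def2-TZVP//B3LYP-D3(BJ)/def2-SVP in the gas phase. Treating the low modes separately yields a 45.7 kcal/mol barrier in free energy (low modes after Grimme, 1 atm) above the reactant at its lowest located minimum at ωB97M-V/def2-TZVP//B3LYP-D3(BJ)/def2-SVP in the gas phase. The change of standard state gives a 45.9 kcal/mol barrier in free energy (harmonic, 1 M) above the reactant at its lowest located minimum at ωB97M-V/def2-TZVP//B3LYP-D3(BJ)/def2-SVP in the gas phase, and beside it stands a 45.7 kcal/mol barrier in free energy (low modes after Grimme, 1 M) above the reactant at its lowest located minimum at ωB97M-V/def2-TZVP//B3LYP-D3(BJ)/def2-SVP in the gas phase.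

The same corrections can be read on the geometry's own level. For the zero-point term, going from electronic energy to electronic energy with zero-point energy at B3LYP-D3(BJ)/def2-SVP in the gas phase lowers the barrier, counted from the reactant at its lowest located minimum, by 2.7 kcal/mol. For enthalpy, going from electronic energy to enthalpy at B3LYP-D3(BJ)/def2-SVP in the gas phase lowers the barrier, counted from the reactant at its lowest located minimum, by 2.4 kcal/mol. For free energy, going from electronic energy to free energy (harmonic, 1 M) at B3LYP-D3(BJ)/def2-SVP in the gas phase lowers the barrier, counted from the reactant at its lowest located minimum, by 2.7 kcal/mol.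

What happens if the geometries stay and the electronic method is exchanged? Across the methods, the barrier in electronic energy above the reactant at its lowest located minimum in the gas phase, always with the saddle point and the minima on both sides as optimised at B3LYP-D3(BJ)/def2-SVP, comes to 42.6 kcal/mol at B3LYP-D3(BJ)/def2-SVP, 51.6 kcal/mol at M06-2X/6-31G(d), 49.6 kcal/mol at M06-2X/def2-TZVP, 47.5 kcal/mol at ωB97X-D/def2-TZVP and 48.6 kcal/mol at ωB97M-V/def2-TZVP. Taken one at a time, set against B3LYP-D3(BJ)/def2-SVP, M06-2X/6-31G(d)//B3LYP-D3(BJ)/def2-SVP raises the barrier, counted from the reactant at its lowest located minimum, by 9.0 kcal/mol, both in electronic energy in the gas phase. With the second basis, set against B3LYP-D3(BJ)/def2-SVP, M06-2X/def2-TZVP//B3LYP-D3(BJ)/def2-SVP raises the barrier, counted from the reactant at its lowest located minimum, by 7.0 kcal/mol, both in electronic energy in the gas phase. For the remaining comparison, set against B3LYP-D3(BJ)/def2-SVP, ωB97X-D/def2-TZVP//B3LYP-D3(BJ)/def2-SVP raises the barrier, counted from the reactant at its lowest located minimum, by 4.9 kcal/mol, both in electronic energy in the gas phase.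

Does a surrounding continuum move the number? For one medium, going from the gas phase to a conductor-like polarizable continuum model of acetonitrile at B3LYP-D3(BJ)/def2-SVP, in electronic energy, moves the barrier, counted from the reactant at its lowest located minimum, by 0.8 kcal/mol, which counts as about the same, and going from the gas phase to the SMD (solvation model based on density) continuum model of acetonitrile at B3LYP-D3(BJ)/def2-SVP, in electronic energy, moves the barrier, counted from the reactant at its lowest located minimum, by 0.5 kcal/mol, which counts as about the same. For the other, going from the gas phase to a conductor-like polarizable continuum model of toluene at B3LYP-D3(BJ)/def2-SVP, in electronic energy, moves the barrier, counted from the reactant at its lowest located minimum, by 0.4 kcal/mol, which counts as about the same, and going from the gas phase to the SMD (solvation model based on density) continuum model of toluene at B3LYP-D3(BJ)/def2-SVP, in electronic energy, moves the barrier, counted from the reactant at its lowest located minimum, by 0.2 kcal/mol, which counts as about the same.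

Where does the step lead? The path has a reaction energy in electronic energy between the minima at the two ends of the path at B3LYP-D3(BJ)/def2-SVP in the gas phase that comes to 1.1 kcal/mol. The step has a reaction energy in electronic energy between the minima at the two ends of the path at ωB97M-V/def2-TZVP//B3LYP-D3(BJ)/def2-SVP in the gas phase that comes to 2.1 kcal/mol.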